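Which bonds change in this step, and what do I allow for on a barrier of its kind?

Read the drawing first: the step is `C[C:2](C)=[N:9][C@H:5](N)[O:6]O>>C[C:2](C)(/[N:9]=[CH:5]\N)[O:6]O`. The steps of its class are taken from two public data sets and computed anew: those in which the same pattern of bonds between the same elements forms, breaks and changes in order.

Take the groups on the reacting atoms one at a time. In the reactant, C2 carries two methyl groups and a double bond to N9. N9 has a single bond to C5 and bears no other group. C5 is a stereocentre as drawn: it carries one hydrogen, an amino group and a hydroperoxy group, and that group is attached through O6. The reactant has no ring, and no atom in it bears a formal charge. The reacting atoms therefore make up a short chain, C2, N9 and C5, with O6 hanging from C5.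

Now look across the arrow. The product holds the same atoms, so the two species are isomers. O6 stands on C5 on the left and on C2 on the right, and the two carbons lie on either side of N9. So C5-O6 breaks and C2-O6 forms. In the same step, C2-N9 drops to a single bond and C5-N9 rises to a double bond. The oxygen-oxygen bond of the hydroperoxy group is drawn on both sides, and the amino group and the hydrogen on C5 keep their places, as do the methyl groups on C2. At the saddle point, C2, N9, C5 and O6 form a ring of four atoms.

What is new in the product is a carbon bearing two methyl groups, the hydroperoxy group and a single bond to nitrogen, while C5 is no longer a stereocentre.

Both barriers are electronic energies in the gas phase, counted from the minimum at the reactant end of the path, on geometries from B3LYP-D3(BJ)/def2-SVP. This step's barrier reads 41.4 kcal/mol at B3LYP/def2-SVP and 40.5 kcal/mol at B3LYP-D3(BJ)/def2-SVP, a move by -0.9 kcal/mol. The class's own record, 72 steps computed alike: a median move of -0.7 kcal/mol, eight of ten from -1.3 kcal/mol to -0.2 kcal/mol: this step lies inside that span. What to allow for on a next step of this class computed alike: 0.6 kcal/mol around the barrier at B3LYP/def2-SVP with the class's median added, as in eight of ten or more of these steps. For this step the sum is 40.7 kcal/mol and the barrier at B3LYP-D3(BJ)/def2-SVP 40.5 kcal/mol: 0.2 kcal/mol apart, within the allowance; with nothing added the two barriers lie 0.9 kcal/mol apart; this step is one of the 72 steps counted.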